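`CC/[CH:4]=[N+:7](/C)[O-:2].FC(F)[C:5]#[CH:6]>>CC[C@@H:4]1[N:7](C)[O:2][CH:6]=[C:5]1C(F)F`

`C=C/[CH:4]=[N+:7](/C)[O-:2].FC(F)[C:5]#[CH:6]>>C=C[C@H:4]1[N:7](C)[O:2][CH:6]=[C:5]1C(F)F`

Each of the two reactions drawn here, read from left to right, is a 1,3-dipolar cycloaddition of a nitrone to an alkyne.

The single change between the two structures is the group on C4: the ethyl member has an ethyl group there, and the vinyl member has a vinyl group. Everything else in the two drawings is the same, except that the products are drawn with opposite configurations at C4; that choice is arbitrary, as each reaction gives both enantiomers. In each nitrone, C4 carries one hydrogen and is double-bonded to N7. N7 bears a methyl group and a formal positive charge, and O2, bonded to N7, bears a formal negative charge. The alkyne is the same molecule in both reactions: C5 is triple-bonded to C6, C6 carries a hydrogen, and C5 carries a difluoromethyl group. Two new bonds form, C4-C5 and O2-C6. No bond breaks outright in the drawing: C4-N7 drops to a single bond and C5-C6 drops to a double bond. The changed group therefore sits directly on a reacting atom, one that gains a bond to C5. Each product is a neutral dihydroisoxazole, a ring of five atoms running C4, N7, O2, C6, C5, with the methyl group on N7 and the difluoromethyl group on C5. The double bond of the ring lies between C5 and C6. In each product the changed group stays on C4, now a ring carbon with four single bonds.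

No lower barrier is named where the two lie within 1.0 kcal/mol; the two barriers have one kind of zero: the separated molecules; no structure is optimised anew for either level: the geometries are those of B3LYP-D3(BJ)/def2-SVP; the numbers compared are electronic energies in the gas phase.

At B3LYP/def2-SVP one finds a barrier of 10.3 kcal/mol for the ethyl member and of 13.3 kcal/mol for the vinyl member: the two lie 3.0 kcal/mol apart, and the ethyl member has the lower barrier.

For the ethyl member the barrier at B3LYP-D3(BJ)/def2-SVP is 3.1 kcal/mol, for the vinyl member it is 5.7 kcal/mol: the two lie 2.6 kcal/mol apart, and the ethyl member has the lower barrier.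

The change from B3LYP/def2-SVP to B3LYP-D3(BJ)/def2-SVP moves the ethyl member's barrier by -7.2 kcal/mol and the vinyl member's by -7.6 kcal/mol; the gap between the two, counted as the vinyl member's barrier less the ethyl member's, changes from +3.0 kcal/mol to +2.6 kcal/mol, by 0.4 kcal/mol.

For the 266 pairs counted in this class, which 274 reactions make up, the sizes of the moves have these medians: 7.4 kcal/mol for a barrier, 0.6 kcal/mol for a gap; for eight of ten gaps the move is 1.1 kcal/mol or less; among the 181 pairs with a called gap at B3LYP/def2-SVP the order is the same at B3LYP-D3(BJ)/def2-SVP for 157, the other way round for 2 and too close to call for 22; this pair is among those counted.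

Should a further pair of this class come up, the estimate of the gap at B3LYP-D3(BJ)/def2-SVP is the gap at B3LYP/def2-SVP, to within 1.1 kcal/mol in eight cases of ten; the barriers themselves move at least twice as far: 7.4 kcal/mol in the median against 0.6 kcal/mol; the 1.1 kcal/mol comes from the spread of the gaps' moves and holds nothing of the error of either level.

The gap of this pair moves by 0.4 kcal/mol, which lies within the 1.1 kcal/mol of eight in ten; the pair's order holds: the ethyl member has the lower barrier at B3LYP/def2-SVP and at B3LYP-D3(BJ)/def2-SVP.

How often such an estimate holds was counted on some computed cases of the class; for further cases it may hold less often.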